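`C[C:1]1=[C:8]([NH2:9])[CH2:6]CC1=O`

Two bonds carry the skeletal change in this rearrangement: C6-C1 forms and C6-C8 breaks. The reactant `C[C:1]1=[C:8]([NH2:9])[CH2:6]CC1=O` is a five-membered ring ketone. In it C1 bears a methyl group and is joined by a double bond to C8, C8 bears the amino nitrogen N9, and C8 is also bonded to the methylene carbon C6. In the product `C[C:1]1([C-:8]=[NH2+:9])C(=O)C[CH2:6]1` the methylene carbon has left C8 and is attached to C1. The ring as drawn now has four members, and C8 stands outside it as a substituent on C1, carrying a formal negative charge next to a formally positive N9. The bond C8-C1 drops to a single bond, and C8-N9 rises to a double bond. In effect C6 moves from one end of the former double bond to the other. The atoms C1, C6 and C8 make up a three-membered ring at the transition state, while the bond from C8 to N9 lies outside that ring.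

Several things are open once the structures have been read. How high does the energy stand along the way, and where is its top? Where on the path does the transition state lie? How long are the two bonds to C6 at different places along the path? Do the bond changes come in one stage or in several?

Two conventions are needed for the answers. On the energies, energies are given in electronic energy at B3LYP-D3(BJ)/def2-SVP in the gas phase, unless something else is named, and a barrier is counted from the minimum at the reactant end of the path. On the bonding, by bond order is meant the Wiberg bond order in the IAO basis, by charge the IAO charge.

The path is followed from the reactant end, and the thing to watch is the position of C6 between its old partner C8 and its new partner C1. In the computed path, 24% into the stretch of the path in which the bonds change, the electronic energy at B3LYP-D3(BJ)/def2-SVP in the gas phase stands at 71.8 kcal/mol above the minimum at the reactant end of the path; C6-C1 is 2.15 Å long (bond order 0.13), C6-C8 is 1.81 Å long (0.79).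

The next matter is the course of the two bonds to C6 through the middle of the stretch. For the bond being made, C6-C1 reaches half of its change at 52% of the stretch of the path in which the bonds change. For the bond being given up, C6-C8 reaches half of its change at 45% of that stretch. As to the shape of the whole change, along the path the bonds change in one stage.

The top of the profile comes next. According to the calculation, the transition state lies at 55% of the stretch of the path in which the bonds change, and judged by how far the bond changes have come, the transition state is late. The climb to this saddle point amounts to a barrier of 91.8 kcal/mol in electronic energy above the minimum at the reactant end of the path at B3LYP-D3(BJ)/def2-SVP in the gas phase. A second level, applied to the same geometries, yields a barrier of 88.4 kcal/mol in electronic energy above the minimum at the reactant end of the path at ωB97M-V/def2-TZVP//B3LYP-D3(BJ)/def2-SVP in the gas phase.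

Beyond the saddle point the question is where C6 stands near the product end, and what the energy is there. At that end of the path, 96% into the stretch of the path in which the bonds change, the electronic energy at B3LYP-D3(BJ)/def2-SVP in the gas phase stands at 78.0 kcal/mol above the minimum at the reactant end of the path; C6-C1 is 1.63 Å long (bond order 0.88), C6-C8 is 2.27 Å long (0.07).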